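Question: how high is the barrier for the ring closure between `N#CC[N:4]=[N+:1]=[N-:8]` and `[CH:3]#[C:9]COC`, and what does that figure depend on?

Read the drawn structures to begin with. In the azide, N4 carries a cyanomethyl group, N1 is the central nitrogen with the formal positive charge, and N8 is the free end with the formal negative charge. In the alkyne, C3 is the terminal carbon bearing hydrogen, and C9 carries a methoxymethyl group. N4-C3 forms and N8-C9 forms, and the product `COCc1cn(CC#N)nn1` holds a five-membered ring.

The forecaster reasoned that the cyanomethyl group should pull electron density from the azide and push the barrier somewhat down, and that the methylene spacer would dilute this. It reasoned that the methoxymethyl group would matter little, since the unsubstituted end of the azide approaches C9. The forecaster judged neither partner strongly activated and expected a barrier of the kind usual for uncatalysed thermal additions of this type. For the reaction energy, the forecaster argued that two pi bonds would be traded for two sigma bonds, that the ring would gain stabilisation, and that the azide would give up its high-energy cumulated arrangement.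

Now the energies need a convention: what follows is electronic energy at ωB97M-V/def2-TZVP on geometries from B3LYP-D3(BJ)/def2-SVP in the gas phase wherever nothing else is named, with each barrier counted from the separated molecules. The saddle point then stands as a 17.8 kcal/mol barrier in electronic energy above the separated molecules at ωB97M-V/def2-TZVP//B3LYP-D3(BJ)/def2-SVP in the gas phase. On the height of the climb, the blind forecast of 25.0 kcal/mol for the barrier in electronic energy above the separated molecules at ωB97M-V/def2-TZVP//B3LYP-D3(BJ)/def2-SVP in the gas phase lies 7.2 kcal/mol over the calculated value. For the whole step the computed result is a -74.9 kcal/mol reaction energy in electronic energy between the separate, relaxed molecules of the two sides at ωB97M-V/def2-TZVP//B3LYP-D3(BJ)/def2-SVP in the gas phase. The blind forecast of -63.0 kcal/mol for the reaction energy in electronic energy between the separate, relaxed molecules of the two sides at ωB97M-V/def2-TZVP//B3LYP-D3(BJ)/def2-SVP in the gas phase lies 11.9 kcal/mol over the calculated value.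

The starting point of the count comes next. The two partners form a complex, and from that zero the calculation finds a 21.9 kcal/mol barrier in electronic energy above the complex of the two partners at ωB97M-V/def2-TZVP//B3LYP-D3(BJ)/def2-SVP in the gas phase. At the level of the geometries, counted from the complex of the two partners the barrier in electronic energy at B3LYP-D3(BJ)/def2-SVP in the gas phase is 5.7 kcal/mol higher than counted from the separated molecules. Keep basis-set superposition in mind: with a double-zeta basis, partners that sit close use each other's basis functions, so the complex and the saddle point both come out a few kcal/mol too low relative to the separated molecules.

Then the level of theory, with the geometries kept: on the geometries optimised at B3LYP-D3(BJ)/def2-SVP, the saddle point's and those of the minima on both sides, the barrier in electronic energy above the separated molecules in the gas phase comes to 12.0 kcal/mol at B3LYP-D3(BJ)/def2-SVP, 10.9 kcal/mol at B3LYP-D3(BJ)/6-31G(d), 16.1 kcal/mol at M06-2X/6-31G(d), 17.6 kcal/mol at ωB97X-D/6-311+G(d,p) and 17.8 kcal/mol at ωB97M-V/def2-TZVP. Against the level of the geometries, in electronic energy in the gas phase, the change from B3LYP-D3(BJ)/def2-SVP to B3LYP-D3(BJ)/6-31G(d)//B3LYP-D3(BJ)/def2-SVP lowers the barrier, counted from the separated molecules, by 1.1 kcal/mol. With another functional, in electronic energy in the gas phase, the change from B3LYP-D3(BJ)/def2-SVP to M06-2X/6-31G(d)//B3LYP-D3(BJ)/def2-SVP raises the barrier, counted from the separated molecules, by 4.0 kcal/mol. Likewise, in electronic energy in the gas phase, the change from B3LYP-D3(BJ)/def2-SVP to ωB97X-D/6-311+G(d,p)//B3LYP-D3(BJ)/def2-SVP raises the barrier, counted from the separated molecules, by 5.6 kcal/mol.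

The medium stands at the end. For the polar solvent, going from the gas phase to a conductor-like polarizable continuum model of acetonitrile at B3LYP-D3(BJ)/def2-SVP, in electronic energy, raises the barrier, counted from the separated molecules, by 1.7 kcal/mol. In the other model of the same solvent, going from the gas phase to the SMD (solvation model based on density) continuum model of acetonitrile at B3LYP-D3(BJ)/def2-SVP, in electronic energy, moves the barrier, counted from the separated molecules, by 0.5 kcal/mol, which counts as about the same. For toluene, going from the gas phase to the SMD (solvation model based on density) continuum model of toluene at B3LYP-D3(BJ)/def2-SVP, in electronic energy, moves the barrier, counted from the separated molecules, by 0.4 kcal/mol, which counts as about the same.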